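The forecaster thought first of a shift on seeing `C[CH:8]([N:6]=[C:4]=O)[NH:7]O>>C/[CH:8]=[N:6]/[C:4](=O)[NH:7]O`: N7 would leave C8 and attach to the central carbon C4, and N6 would trade its double bond to C4 for one to C8. Those four atoms would form a ring at the transition state. The forecaster reasoned that the lone pair on N7 and the electrophilic carbon C4 would allow an addition with concurrent cleavage. It argued that the ring of four atoms should raise the cost. The hydroxyl on N7 should also weaken that nitrogen somewhat as a nucleophile. The methyl on C8 should help the developing imine carbon, and C4 should accept the nucleophile easily. The forecaster judged that the lone pair would pay back part of the cost of the ring. It reasoned that attack at C4 would pull the cleavage of C8-N7 along. It expected a central transition state, with two partial bonds of similar length and C8-N7 slightly the longer. The forecaster inferred a figure for the barrier and for each of the two lengths from this picture.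

What has to be known to test any of this? Does a single saddle point link the two ends? The path runs in one stage, and the saddle point carries a single imaginary frequency of 310i cm-1. Which motion makes up that mode? C8-N7 makes up 96% of the stretching of the two forming and breaking bonds in the imaginary mode, while N7-C4 makes up 4% of the stretching of the two forming and breaking bonds in the imaginary mode.

A stretched bond needs its starting value beside it. The bond that breaks begins as C8-N7 at 1.46 Å at the reactant end of the path, and the optimised saddle point has C8-N7 at 1.90 Å at the transition state. The forecast of 1.92 Å for C8-N7 came out 0.02 Å too long, which counts as a hit. The new bond has its own end point, N7-C4 at 1.38 Å at the product end of the path, and the saddle point holds N7-C4 at 1.54 Å at the transition state. The forecast of 1.80 Å for N7-C4 came out 0.26 Å too long.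

How high is the climb to this structure? For the energies, barriers are counted from the minimum at the reactant end of the path; unless something else is named they are given in electronic energy, in the gas phase, at ωB97M-V/def2-TZVP//B3LYP-D3(BJ)/def2-SVP. The calculation gives a barrier of 41.5 kcal/mol in electronic energy above the minimum at the reactant end of the path at ωB97M-V/def2-TZVP//B3LYP-D3(BJ)/def2-SVP in the gas phase. The blind forecast of 32.0 kcal/mol for the barrier in electronic energy above the minimum at the reactant end of the path at ωB97M-V/def2-TZVP//B3LYP-D3(BJ)/def2-SVP in the gas phase came out 9.5 kcal/mol too low. And what does the whole step cost or pay? The path closes on a reaction energy in electronic energy between the minima at the two ends of the path at ωB97M-V/def2-TZVP//B3LYP-D3(BJ)/def2-SVP in the gas phase that comes to 3.2 kcal/mol.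

Lengths alone leave one question open, and it needs a scale. Here the bond orders are of Wiberg's kind, in the IAO basis and the charges are IAO charges, at B3LYP-D3(BJ)/def2-SVP. Does charge shift among the atoms on the way up? C4 starts with a charge of 0.50 e on C4 at the reactant end of the path and stands with a charge of 0.46 e on C4 at the transition state. N7 starts with a charge of -0.24 e on N7 at the reactant end of the path and stands with a charge of -0.12 e on N7 at the transition state. C8 starts with a charge of 0.13 e on C8 at the reactant end of the path and stands with a charge of 0.17 e on C8 at the transition state.

How far have the bonds come at the saddle point? The two partial bonds show an N7-C4 bond order of 0.81 and a C8-N7 bond order of 0.53. Around them stand an N6-C4 bond order of 1.38 and a C8-N6 bond order of 1.26. As fractions of the whole change, N7-C4 has made 69% of its change in bond order, and C8-N7 has made 48% of its change in bond order. On average the two forming and breaking bonds stand at 59% of their change in bond order. On the place of the saddle point along the path, the blind forecast that the transition state would be central holds: the saddle point is central.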